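We start from the bonds that form and break, and we put the whole step on the board, a ketone fused to a pyridine ring meeting a ruthenium hydride complex: `C(#Cc1cnc2c(c1)[C:4](=[O:6])CCC2)c1ccccc1.[RuH:3]<-1<-2<-3<-4<-5<-6([N](CC[NH2:1]6)S(=O)(=O)c6ccc(cc6)C)<-[cH]6[c]1(C)[cH]5[cH]2[c]3(C(C)C)[cH]64>>C(#Cc1cnc2c(c1)[C@H:4]([OH:6])CCC2)c1ccccc1.[Ru:3]<-1<-2<-3<-4<-56(<-[cH]7[c]5(C)[cH]1[cH]4[c]2(C(C)C)[cH]37)[NH:1]CC[N]6S(=O)(=O)c1ccc(cc1)C`. As drawn, C4-H3 and O6-H1 form while Ru3-H3 and N1-H1 break. The step is the reduction of a carbonyl group by a ruthenium hydride and the amine bound beside it. We read the metal first. The ligands on Ru3 at the start include cymene and a tosylated ethylenediamine. Behind the structures and energies stands the neural network potential OrbMol v2. On the left of the board, H3 sits on Ru3 and H1 sits on N1, and N1 is bonded to Ru3. The other nitrogen of the chelate carries the sulfonyl group and stays on Ru3 across the drawing. C4 and O6 make up the carbonyl group, in a six-membered ring fused to the pyridine ring, and that pyridine ring bears a phenylethynyl group, which the step leaves untouched. On the right of the board we find a secondary alcohol, with C4 drawn as a stereocentre, and a ruthenium amide. The drawing leaves us some questions. Do the partners stay together? Where does the aromatic ring on C4 sit relative to the ring ligand? How far has each hydrogen travelled at the transition state? Do H3 and H1 move in one event, or does H3 go ahead alone? We take the points in turn. The two drawn molecules lie together as one complex at the start and at the end. In the arrangement computed, the aromatic ring on C4 faces the ring ligand of Ru3. No bond lengths are given for the start and the end, as too few were checked. C4-H3 is 1.22 Å at the top of the barrier, and Ru3-H3 is 1.88 Å at the top of the barrier. N1-H1 stands at 1.20 Å at the top of the barrier, and O6-H1 is 1.30 Å at the top of the barrier. The hydride still bridges metal and carbon at the saddle point, nearer to carbon, while the proton is on the move. The angle Ru3-H3-C4 measures 153° at the top of the barrier, and at the top of the barrier the angle N1-H1-O6 comes to 165°. O6-C4 is 1.33 Å at the top of the barrier, and at the top of the barrier Ru3-N1 is 2.09 Å. The path runs through to the alcohol, and it is less sure that no ion pair, with the hydride alone moved, lies on the way behind a saddle point of its own. OrbMol v2 was fitted to ωB97M-V/def2-TZVPD, and a small network trained at this level on like steps corrected the electronic energies. Now we write the energies beside the drawing. Energies are gas-phase electronic energy, counted from the starting form. The forward direction takes a climb of 18.2 kcal/mol to the saddle point. The start is one located arrangement of the partners, in one conformer, which need not be the lowest. The end lies 4.9 kcal/mol above the start, which leaves a return barrier of 13.3 kcal/mol. The electronic energies contain no zero-point energy, while a hydrogen moves in this step. This is one step of the cycle, from a complex treated as formed.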